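Which groups sit on the reacting atoms of `N#Cc1ccc([C:2](=[O:7])[N-:3][N+:9]#[C:5]c2ccccc2)cc1>>N#Cc1ccc(-[c:2]2[o:7][c:5](-c3ccccc3)[n:9][n:3]2)cc1`? C2 carries a benzene ring with a cyano group in the para position, and C5 carries an unsubstituted phenyl group. Neither of these two carbons bears a hydrogen.

The step drawn here, read from left to right, is a ring closure of an N-acyl nitrile imine to a 1,3,4-oxadiazole.

How is the reactant built? Its reacting atoms form an open chain that runs O7, C2, N3, N9, C5. O7 is double-bonded to C2, and C2 is single-bonded to N3. N3 carries a formal negative charge and is single-bonded to N9. N9 carries a formal positive charge and has a triple bond to C5. The two formal charges stand on neighbouring nitrogens, and the molecule as a whole is neutral.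

Which bonds change? The two ends of the chain, O7 and C5, join: C5-O7 forms, and it is the one new bond of the step. No bond breaks, and no atom enters or leaves, so the product is an isomer of the reactant. Three bonds of the chain change their order. C2-O7 loses its double-bond character, N3-C2 gains double-bond character, and C5-N9 loses its triple-bond character. No bond of the cyano group or of either benzene ring changes.

What is new in the product? The chain has closed to a five-membered ring of one oxygen, two adjacent nitrogens and two carbons. O7 now bridges C2 and C5, and the formal charges are gone.

The geometries come from B3LYP-D3(BJ)/def2-SVP; the barriers, electronic energies in the gas phase, count from the reactant at its lowest located minimum. -0.1 kcal/mol: by so much this step's barrier moves from B3LYP-D3(BJ)/def2-SVP, 6.8 kcal/mol, to B3LYP-D3(BJ)/def2-TZVP, 6.7 kcal/mol. The 97 steps of its class computed alike show -0.2 kcal/mol in the median for that change, eight of ten between -0.9 kcal/mol and -0.1 kcal/mol: this step lies at the upper edge of that span. Between B3LYP-D3(BJ)/def2-SVP and B3LYP-D3(BJ)/def2-TZVP the class's median move is small, -0.2 kcal/mol: on a next step of this class computed alike it is the allowance that counts: 0.7 kcal/mol around the barrier at B3LYP-D3(BJ)/def2-SVP with the median added, as in eight of ten or more of these steps. For this step too the sum came within the allowance: 6.6 kcal/mol, 0.1 kcal/mol from its barrier at B3LYP-D3(BJ)/def2-TZVP; with nothing added the two barriers lie 0.1 kcal/mol apart; this step is itself among the 97 steps counted.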